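The forecaster could see the drawn step, `C1CC([C:8]#[N+:1][S-:6])C1.CC(C)(C)[C:3]#[CH:9]>>CC(C)(C)[c:3]1[c:8](C2CCC2)[n:1][s:6][cH:9]1`, along with the bonds that change, the level, the medium and what was asked; it could see no number of the calculation.

As drawn, from left to right, this step is a 1,3-dipolar cycloaddition of a nitrile sulfide to an alkyne.

Partner A is `[S-:6][N+:1]#[C:8]C1CCC1`, which bears N1, S6 and C8, and partner B is `[CH:9]#[C:3]C(C)(C)C`, which bears C3 and C9. In partner A, C8 carries the cyclobutyl ring and a triple bond to N1. N1 bears the positive formal charge and S6 the negative one. In partner B, C3 carries the tert-butyl group and C9 is the terminal carbon with its hydrogen. C8-C3 and S6-C9 are the two bonds that form. The product as drawn holds a five-membered ring of carbon, nitrogen and sulfur.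

What would somebody expect from these drawings alone? The forecaster reasoned that a fragile high-energy dipole should face a low intrinsic barrier at an unactivated alkyne. It reasoned that joining C8 to C3 would set the cyclobutyl group beside the tert-butyl group and add a penalty to the barrier. The barrier should then combine that low intrinsic value with the penalty.

What of the geometry? The forecaster expected S6-C9 to be clearly longer than C8-C3 at the transition state because large sulfur should make long bonds to carbon. Both lengths should lie just inside van der Waals contact. The forecaster concluded that a reactive dipole in an exothermic addition should pass an early transition state.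

What sort of saddle point does the calculation locate? It has a single imaginary frequency of 337i cm-1, and along the path the bonds change in one stage.

How long are the forming bonds there? The finished ring carries C8-C3 measuring 1.45 Å at the product end of the path and S6-C9 measuring 1.72 Å. Back at the saddle point, the optimised structure has C8-C3 measuring 2.44 Å at the transition state; the forecast of 2.25 Å for C8-C3 is 0.19 Å shorter than the calculated value. The sulfur end shows S6-C9 measuring 2.63 Å. The forecast of 2.55 Å for S6-C9 is 0.08 Å shorter than the calculated value and counts as a hit.

How far have the bonds come? By bond order is meant the Wiberg bond order in the IAO basis, by charge the IAO charge, at B3LYP-D3(BJ)/def2-SVP. The computed structure has a C8-C3 bond order of 0.23 at the transition state and an S6-C9 bond order of 0.26, while the dipole and the alkyne keep a C8-N1 bond order of 2.19 and a C3-C9 bond order of 2.60. C8-C3 stands at 19% of its change in bond order, and S6-C9 stands at 21% of its change in bond order. On average the two forming bonds stand at 20% of their change in bond order. As to where the saddle point sits on the path, the blind forecast that the transition state would be early holds: the saddle point is early.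

Has charge moved between the partners by then? Partner A has given up 0.06 e of charge at the transition state, and partner B has taken up 0.06 e of charge at the transition state. On S6 the path starts with -0.14 e on S6 at the reactant end of the path and reaches 0.04 e on S6 at the transition state.

How high is the climb? Barriers are counted from the separated molecules; unless something else is named they are given in electronic energy, in the gas phase, at ωB97M-V/def2-TZVP//B3LYP-D3(BJ)/def2-SVP. From the two partners to the ring, the calculation counts a reaction energy of -82.1 kcal/mol in electronic energy between the separate, relaxed molecules of the two sides at ωB97M-V/def2-TZVP//B3LYP-D3(BJ)/def2-SVP in the gas phase. For the frontier orbitals, the gap from the HOMO of partner A to the LUMO of partner B at B3LYP-D3(BJ)/def2-SVP, 7.0 eV, and the gap from the HOMO of partner B to the LUMO of partner A at B3LYP-D3(BJ)/def2-SVP, 6.9 eV, are about the same. The cost of reaching the saddle point divides as follows: the 13.3 kcal/mol of electronic energy to distort partner A, the 12.3 kcal/mol of electronic energy to distort partner B and the electronic interaction energy of -14.6 kcal/mol between them add up to the barrier of 11.0 kcal/mol in electronic energy above the separated molecules at B3LYP-D3(BJ)/def2-SVP in the gas phase. Keeping the structures of the saddle point and of the minima on both sides as B3LYP-D3(BJ)/def2-SVP gave them, the barrier in electronic energy above the separated molecules in the gas phase is 11.0 kcal/mol at B3LYP-D3(BJ)/def2-SVP, 15.8 kcal/mol at M06-2X/6-31G(d), 14.7 kcal/mol at ωB97X-D/def2-SVP, 17.0 kcal/mol at ωB97X-D/def2-TZVP and 15.5 kcal/mol at ωB97M-V/def2-TZVP. Against that closing value, the blind forecast of 12.0 kcal/mol for the barrier in electronic energy above the separated molecules at ωB97M-V/def2-TZVP//B3LYP-D3(BJ)/def2-SVP in the gas phase lies 3.5 kcal/mol under the calculated value.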